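Reading this one off the drawing: `CS[C:6](=[S:3])[O:4][c:2]1cccc(C(=O)C(F)(F)F)c1>>CS[C:6]([S:3][c:2]1cccc(C(=O)C(F)(F)F)c1)=[O:4]`. C2 is a ring carbon of a benzene ring, and that ring carries a ketone carbonyl bearing a trifluoromethyl group, meta to C2. In the reactant, C2 is bonded to O4. O4 is bonded to C6, C6 is double-bonded to S3, and C6 also carries a methylthio group. S3 and C2 have no bond between them on the left.

The step drawn here, read from left to right, is a 1,3 shift of an aryl group from oxygen to sulfur in O-aryl thiono compounds.

Comparing the two sides: C2-S3 forms and C2-O4 breaks. O4-C6 rises to a double bond, and C6-S3 drops to a single bond. The methylthio group stays on C6, and the ring substituent plays no drawn part in the bond changes.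

Open questions: how stretched are the two bonds at C2 at the saddle point? Which of them has come further, and where does the saddle point lie between the two ends?

For scale, the two ends of the path have a C2-O4 distance of 1.39 Å at the reactant end of the path and a C2-S3 distance of 1.78 Å at the product end of the path. The saddle point shows 2.29 Å for C2-S3 and 1.85 Å for C2-O4 at the transition state.

Now the bonding. By bond order is meant the Wiberg bond order in the IAO basis, by charge the IAO charge, at B3LYP-D3(BJ)/def2-SVP. The optimised saddle point has a C2-S3 bond order of 0.53 at the transition state and a C2-O4 bond order of 0.44. In terms of progress, C2-S3 has covered 52% of the way to its product bond order, and C2-O4 has covered 54% of the way to its product bond order. C2-O4 and C2-S3 are about equally far along at the transition state. The bonds around C6 are still in transit as well, with an O4-C6 bond order of 1.42 at the transition state and a C6-S3 bond order of 1.32. Placing this on the path, the saddle point is central, and the path has a single stage.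

What happens to the charge on the two atoms that trade C2? For O4, the reactant has a charge of -0.29 e on O4 at the reactant end of the path, and the saddle point has a charge of -0.37 e on O4 at the transition state. For S3, the reactant has a charge of -0.15 e on S3 at the reactant end of the path, and the saddle point has a charge of -0.03 e on S3 at the transition state.

Next, the energy. What follows is enthalpy at ωB97M-V/def2-TZVP on geometries from B3LYP-D3(BJ)/def2-SVP in the gas phase, with each barrier counted from the minimum at the reactant end of the path, wherever nothing else is named. How high is the saddle point? In the calculation, with the saddle point and the minima on both sides kept as optimised at B3LYP-D3(BJ)/def2-SVP, the barrier in enthalpy above the minimum at the reactant end of the path in the gas phase comes to 37.6 kcal/mol at B3LYP-D3(BJ)/def2-SVP, 40.8 kcal/mol at M06-2X/6-311+G(d,p), 42.6 kcal/mol at M06-2X/6-31G(d), 39.3 kcal/mol at ωB97X-D/def2-TZVP and 38.8 kcal/mol at ωB97M-V/def2-TZVP.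

Where does the step end? The two ends of the path are separated by a -15.0 kcal/mol reaction energy at ωB97M-V/def2-TZVP//B3LYP-D3(BJ)/def2-SVP in the gas phase, in enthalpy, between the minima at the two ends of the path.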